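What does this step change, atom by atom, and what margin do I keep on its barrier for a further step of the same kind?

Let us read the drawing together: `C/[N:3]=[CH:6]/[CH-:4][N+:7]#[C:5]c1ccccc1Cl>>C[n:3]1[cH:6][cH:4][n:7][c:5]1-c1ccccc1Cl`.

The step drawn here, read from left to right, is a ring closure of a C-imidoyl nitrile ylide to an imidazole.

Look first at what sits on the reacting atoms. N3 carries a methyl group and stands in a double bond to C6, which bears one hydrogen. C6 is bonded to C4, which bears one hydrogen and the formal negative charge. Next to C4 sits N7 with the formal positive charge, and N7 is triple-bonded to C5. C5 carries the aryl group, a phenyl ring with chlorine on the carbon next to the point of attachment.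

One bond forms: C5-N3, which closes the ring of the product. The C6-N3 bond drops to a single bond. The C4-C6 bond rises to a double bond. C5-N7, triple on the left, is drawn double on the right. The product carries no formal charge.

Barriers are heights above the reactant at its lowest located minimum; the geometries are those optimised in the gas phase, and a solvent model enters by single-point energies on them; the barriers told here are electronic energies, all at B3LYP-D3(BJ)/def2-SVP.

For this step a barrier of 2.3 kcal/mol in the gas phase stands beside one of 2.8 kcal/mol in a conductor-like polarizable continuum model of toluene, a shift of +0.5 kcal/mol with the change of medium.

Across the 64 steps counted in this class, eight of ten shifts lie from +0.2 kcal/mol to +0.8 kcal/mol, around a median of +0.5 kcal/mol; this step belongs to those counted and lies within that span.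

With a further step of the class in view, the barrier in the gas phase plus 0.5 kcal/mol serves as the estimate of the one in the conductor-like model of toluene; that estimate has a margin of 0.3 kcal/mol, the farthest that the span runs from its median; the margin is on the shift alone, not on how true the continuum model is; at 0.3 kcal/mol the margin is over half of the median's 0.5 kcal/mol: the rule says which way the barrier shifts rather than how far.

Put to this step, the rule gives 2.3 kcal/mol plus 0.5 kcal/mol, or 2.8 kcal/mol: to the tenth the barrier computed in the conductor-like model of toluene; had nothing been added, 0.5 kcal/mol would lie between the two.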